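How far apart are the radical carbon and the terminal alkene carbon at the transition state of this ring closure, and how high is the barrier to reach it? The reaction as drawn is `O(C)c1c(OC[CH:3]=[CH2:6])[c:7]c2-c3cc(c(OC)c(c3C=CCc2c1)OC)O>>c12-c3[c:7]4[CH2:6][CH:3]COc4c(OC)cc3CC=Cc2c(c(c(O)c1)OC)OC`. In kind, the step is a closure of a six-membered ring by an aryl radical at an allyl group. In the reactant, C7 is the ring carbon that carries the unpaired electron and bears no hydrogen. One ring neighbour of C7 holds the link to the second arene, and the other holds the oxygen of the allyl group. From that oxygen, a methylene group leads to C3, which is double-bonded to the terminal methylene carbon C6. The drawing demands one new bond, C6-C7, and C6-C3 falls to a single bond. In the product, the unpaired electron stands on C3, and C7 has become part of the new ring. How long is the forming bond at the transition state, and how much has the length of the double bond changed there? The transition state shows C6-C7 of length 2.33 Å in the transition structure and a C6-C3 distance of 1.34 Å at the saddle. Beside it, the reactant has C6-C3 of length 1.32 Å at the path's start. The product has C6-C7 at 1.51 Å at the product end of the path and a C6-C3 distance of 1.49 Å at the product end of the path. What does the closure cost, and where does the energy of the step stand? For the energies, numbers mean gas-phase electronic energy, measured from the path's first minimum. A neural network potential named OrbMol v2 supplied both energies and geometries. The closure has a 7.3 kcal/mol barrier. The step comes out with a reaction energy of -35.2 kcal/mol from one end of the path to the other. The barrier is that of a single starting conformer. The potential imitates ωB97M-V/def2-TZVPD.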